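Bonds to make and break in `C[Si](C)(C)C[C:4]1=[C:9](C(F)(F)F)[CH2:1][C:5](=[O:2])[CH2:7]1>>C[Si](C)(C)C[C:4]([C:9](C(F)(F)F)=[CH2:1])=[CH2:7].[C-:5]#[O+:2]`: C1-C5 and C7-C5 break, and what gets made are double bonds between atoms already joined. The step drawn here, read from left to right, is a cheletropic loss of carbon monoxide from a cyclic ketone to a diene.

Reactant first, `C[Si](C)(C)C[C:4]1=[C:9](C(F)(F)F)[CH2:1][C:5](=[O:2])[CH2:7]1`: a five-membered ring ketone, walked once as C4, C9, C1, C5, C7 and back to C4. C5 is the carbonyl carbon, double-bonded to O2, and its two ring neighbours are the methylene carbons C1 and C7. C4 and C9 share the ring's carbon-carbon double bond. Worth writing down what they carry: C9 has the trifluoromethyl group, C4 a trimethylsilylmethyl group, meaning a methylene linking the ring to a silicon with three methyl groups. C1 and C7 carry two hydrogens each and nothing else.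

Now the changes. Breaking C1-C5 and C7-C5 frees C5 and O2 from the ring as carbon monoxide, `[C-:5]#[O+:2]`, and C5-O2 rises to a triple bond, drawn with a formal negative charge on C5 and a formal positive charge on O2. On the carbon side, C1-C9 rises to a double bond, C4-C7 rises to a double bond, and C9-C4 drops to a single bond. New in the other product, `[CH2:7]=[C:4](C[Si](C)(C)C)[C:9](=[CH2:1])C(F)(F)F`: the ring is gone, and C1 and C7 are the terminal methylene ends of an open-chain diene, one on C9, one on C4.

In this class one molecule passes through the saddle point; level, geometries and harmonic frequencies: B3LYP-D3(BJ)/def2-SVP, gas phase; both barriers count from the reactant at its lowest located minimum. At absolute zero the vibrations still hold energy, the zero-point energy; its change up to the saddle point corrects the electronic barrier. With zero-point energy the barrier of this step reads 54.0 kcal/mol, in electronic energy 56.4 kcal/mol: they differ by the correction, -2.4 kcal/mol. Counted over 386 of the class's steps, the correction has a median of -2.5 kcal/mol; the middle four fifths reach from -2.8 kcal/mol to -2.3 kcal/mol; the step told here lies inside that range. On a further step of the class take 2.5 kcal/mol off the electronic barrier and keep a margin of 0.3 kcal/mol: that held in at least four of five counted steps. For this step the median correction gives 53.9 kcal/mol, the computed barrier 54.0 kcal/mol: a gap of 0.1 kcal/mol, inside the margin.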